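The phosphine on copper, the boron ring with its pair of oxygens, the sulfinyl group and the fused nitrogen ring system with its methoxyphenyl group stand unchanged on both sides of this step. You ask how steep the step is, and the answer begins with the alkene complex of copper and the alkylcopper product it becomes: `[Cu:1]<-1(<-[P:3](C)(C(C)(C)C)C(C)(C)C)(<-[CH2:4]=[CH:5]1C[S@@+](CC1c2c(NC(C)(C)C=1)ccc(c2)-c1c(OC)cccc1)[O-])[B:2]1OCCO1>>[Cu:1]([C@H:5](C[S@@+](CC1c2cc(-c3ccccc3OC)ccc2NC(C)(C)C=1)[O-])[CH2:4][B:2]1OCCO1)<-[P:3](C(C)(C)C)(C(C)(C)C)C`

Arrows mark atoms through which ligands lend electrons to the metal, and neighbouring carbons with arrows are held side-on as one unit. At the start Cu1 holds di-tert-butylmethylphosphine and a boryl group. The third partner is the terminal alkene C4-C5, and C5 carries the methylene that leads to the sulfinyl group. The step is the shift of a boryl group from copper to the end carbon of a bound alkene. In the drawing C4-B2 forms, and Cu1-B2 and Cu1-C4 break. In the end structure, Cu1 holds C5 and P3, and B2 sits on C4. The direction of addition was set by the drawing and not chosen by the calculation, and the direction that puts Cu1 on C4 is not part of this account. No other reactive group of the molecule was tried. A neural network potential named OrbMol v2 produced both energies and geometries; OrbMol v2 was fitted to ωB97M-V/def2-TZVPD, and a small network trained at that level on similar steps corrected geometries and energies alike. All three points were computed with paired spins, as a singlet.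

The forecaster had the structures, the type of step, the method and a remark on the start, but no number. The forecaster reasoned that the boryl group, a strong donor with an empty orbital on B2, could take electrons from the bound alkene, and it pictured a four-centre slide in the plane, with B2 moving onto C4 while copper slipped toward C5. It judged that the phosphine with its tert-butyl groups crowded the triangle around copper and favoured collapse to a two-coordinate product, and that this ligand, a weaker donor than a carbene, left copper somewhat electrophilic. It expected the sulfinyl group to help a little by lowering the acceptor orbital of the unactivated alkene, while copper on the secondary C5 cost some steric strain, and it settled on a modest barrier. It expected an early to middling saddle, with Cu1-B2 only slightly stretched while B2 stayed strongly attached. It reasoned that trading a weak side-on hold and a copper-boron bond for a strong carbon-boron sigma bond and a copper-alkyl bond made the step strongly downhill, and it allowed that the sulfinyl oxygen might reach copper in the product.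

Now the calculation answers your question. Energies are gas-phase electronic energy, counted from the starting minimum. The step has to pass an activation barrier of 14.9 kcal/mol. The path began from a single initial conformer. On the barrier the forecaster gave 12.0 kcal/mol, which is 2.9 kcal/mol too low. The step ends 19.1 kcal/mol below its start, leaving an activation barrier of 34.0 kcal/mol for the way back. The guess for end minus start, -26.0 kcal/mol, was 6.9 kcal/mol too low. The electronic energies hold no zero-point energy.

Take the lengths around copper in turn. Cu1-B2 goes from 2.03 Å in the reactant form to 2.08 Å in the transition structure. On Cu1-B2 in the transition structure the forecaster offered 2.12 Å, which is 0.04 Å too long. Cu1-C4 is 2.02 Å in the reactant form, 2.02 Å at the saddle point and 2.99 Å in the product form. Cu1-C5 is 2.08 Å in the reactant form, 1.99 Å at the saddle point and 1.96 Å in the product form. Cu1-P3 is 2.26 Å in the reactant form, 2.18 Å at the saddle point and 2.22 Å in the product form. The alkene's own bond comes next. At the saddle point C5-C4 measures 1.49 Å; it is 1.39 Å in the reactant form and 1.55 Å in the product form. The saddle-point length of C4-B2 is left out, as the method fixes it less well. The finished bond completes the picture. In the product form C4-B2 is 1.56 Å.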